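What sits around the reacting atoms? The reaction as drawn is `CC(=O)[N-:7]/[N+:5](C)=[N:9]/C(F)(F)F.N#CC[C:4]#[CH:6]>>CC(=O)[N:7]1[N:5](C)[N:9](C(F)(F)F)[CH:6]=[C:4]1CC#N`. The nitrogen chain `CC(=O)[N-:7]/[N+:5](C)=[N:9]/C(F)(F)F` carries an acetyl group on its anionic end N7, a methyl group on the middle nitrogen N5 and a trifluoromethyl group on its other end N9. The alkyne `N#CC[C:4]#[CH:6]` has a hydrogen on C6 and a cyanomethyl group on C4. The chloro member keeps the same nitrogen chain and uses `Cl[C:4]#[CH:6]`, with a chlorine atom on C4. N9-C6 and N7-C4 form, and a ring of five atoms closes. The one change stands on C4, an atom that gains a bond.

What would the structures lead one to expect from that change? The forecaster reasoned that both groups should pull electron density from the triple bond. Chlorine directly on C4 should pull at full strength and should make that carbon the better target for the anionic N7. The nitrile of the cyanomethyl group should act more weakly through the saturated carbon between it and the triple bond. The forecaster judged that a chlorine atom would be the more compact group at C4. It thought that the chlorine-bearing alkyne would bend toward the product shape more readily. The forecaster expected the chloro member to have the lower barrier, and it guessed a definite size for the gap between the two.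

Now the energies: barriers are counted from the separated molecules; unless something else is named they are given in electronic energy, in the gas phase, at ωB97M-V/def2-TZVP//B3LYP-D3(BJ)/def2-SVP. The blind forecast that the chloro member would have the lower barrier does not hold: the barrier in electronic energy above the separated molecules at ωB97M-V/def2-TZVP//B3LYP-D3(BJ)/def2-SVP in the gas phase for the chloro member, 16.1 kcal/mol, is higher than that for the cyanomethyl member, 10.1 kcal/mol. As for the size of the gap, the blind forecast of 2.0 kcal/mol for the gap by which the chloro member would lie below the other, both barriers taken in electronic energy above the separated molecules at ωB97M-V/def2-TZVP//B3LYP-D3(BJ)/def2-SVP in the gas phase, came out 8.0 kcal/mol too large. In the calculation, the barrier in electronic energy above the separated molecules at ωB97M-V/def2-TZVP//B3LYP-D3(BJ)/def2-SVP in the gas phase of the cyanomethyl member lies 6.0 kcal/mol below that of the chloro member.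

What do the transition states show at the atom that carries the change? The bond to ask about is the one that closes on C4. In the optimised structures, N7-C4 at the transition state of the cyanomethyl member, 2.18 Å, is shorter than that bond at the transition state of the chloro member, 2.30 Å.

What of the bond at the other alkyne carbon? N9-C6 at the transition state of the chloro member, 2.11 Å, is shorter than that bond at the transition state of the cyanomethyl member, 2.15 Å. Within the chloro member, N9-C6 at the transition state of the chloro member, 2.11 Å, is shorter than N7-C4, 2.30 Å.

How far have the two bonds come, and how evenly? Bond orders are Wiberg bond orders in the IAO basis, at B3LYP-D3(BJ)/def2-SVP. On that scale, the mean share of their change in bond order that the two forming bonds have made at the transition state of the chloro member, 29%, and that at the transition state of the cyanomethyl member, 30%, are about the same. The transition state is early in both members. For the evenness of the change, the synchronicity at the transition state of the chloro member, 0.85, is smaller than that at the transition state of the cyanomethyl member, 0.95. Inside the cyanomethyl member, at the transition state of the cyanomethyl member, N9-C6 and N7-C4 are about equally far along.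

Where does the step end? Both products carry the ring of five atoms, `CC(=O)[N:7]1[C:4](CC#N)=[CH:6][N:9](C(F)(F)F)[N:5]1C` and `CC(=O)[N:7]1[C:4](Cl)=[CH:6][N:9](C(F)(F)F)[N:5]1C`, with the varied group still on C4. For these two products, the reaction energy in electronic energy between the separate, relaxed molecules of the two sides at ωB97M-V/def2-TZVP//B3LYP-D3(BJ)/def2-SVP in the gas phase for the cyanomethyl member, -69.6 kcal/mol, is lower than that for the chloro member, -64.3 kcal/mol.

Which way does the N7-C4 distance at the transition state go with the barrier in this pair?

In this pair the lower barrier in electronic energy above the separated molecules at ωB97M-V/def2-TZVP//B3LYP-D3(BJ)/def2-SVP in the gas phase goes with the shorter N7-C4 distance at the transition state.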